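`C1CC([CH2:10]/[CH:8]=[CH:3]\[CH:9]=[CH:2]/[CH:11]=[CH2:1])C1>>C1CC(/[CH:10]=[CH:8]/[CH:3]=[CH:9]\[CH:2]=[CH:11]/[CH3:1])C1`

`FC(F)(F)c1ccc([CH2:10]/[CH:8]=[CH:3]\[CH:9]=[CH:2]/[CH:11]=[CH2:1])cc1>>FC(F)(F)c1ccc(/[CH:10]=[CH:8]/[CH:3]=[CH:9]\[CH:2]=[CH:11]/[CH3:1])cc1`

As drawn, from left to right, either reaction is a [1,7]-sigmatropic hydrogen shift.

Common to the cyclobutyl member and the 4-(trifluoromethyl)phenyl member is an open chain of seven carbons, running through C10, C8, C3, C9, C2, C11 and C1. Each reactant is a triene with its three double bonds drawn at C8-C3, C9-C2 and C11-C1. C1 is the methylene end of this triene. C10, at the other end of the chain, is a saturated carbon that carries H10, a second hydrogen and the varied group. C8, C3, C9, C2 and C11 each bear one hydrogen in both members.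

In both reactions the H10-C1 bond forms and the H10-C10 bond breaks. C10-C8, C3-C9 and C2-C11 each rise to a double bond, while C8-C3, C9-C2 and C11-C1 each drop to a single bond.

The one group that is changed stands on C10, the atom whose bond to H10 breaks. The cyclobutyl group is a saturated ring of four carbons. The 4-(trifluoromethyl)phenyl group is a benzene ring that carries a trifluoromethyl group on the ring carbon opposite its point of attachment. Each is joined to C10 through a single ring carbon.

Each product is again a triene, in which C10 bears the varied group and one hydrogen, and C1 is the carbon of a terminal methyl group that holds the former H10.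

One set of geometries, from B3LYP-D3(BJ)/def2-SVP, serves both levels; the zero of both barriers is the reactant at its lowest located minimum; the kind of energy and the medium stay the same throughout: electronic energy, in the gas phase; a gap is called only where it is larger than 1.0 kcal/mol.

At B3LYP-D3(BJ)/def2-SVP the calculation gives 20.7 kcal/mol for the cyclobutyl member and 18.1 kcal/mol for the 4-(trifluoromethyl)phenyl member, a gap of 2.6 kcal/mol with the 4-(trifluoromethyl)phenyl member as the lower.

The cyclobutyl member comes to a barrier of 26.9 kcal/mol at ωB97M-V/def2-TZVP, the 4-(trifluoromethyl)phenyl member to one of 25.0 kcal/mol, a gap of 1.9 kcal/mol with the 4-(trifluoromethyl)phenyl member as the lower.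

Set against B3LYP-D3(BJ)/def2-SVP, ωB97M-V/def2-TZVP moves the cyclobutyl member's barrier by +6.2 kcal/mol and the 4-(trifluoromethyl)phenyl member's by +6.9 kcal/mol: the gap (the 4-(trifluoromethyl)phenyl member's barrier less the cyclobutyl member's) goes from -2.6 kcal/mol to -1.9 kcal/mol and so moves by 0.7 kcal/mol.

For the 164 pairs counted in this class, which 66 reactions make up, barriers move by 6.2 kcal/mol in the median, gaps by 0.5 kcal/mol, each taken without its sign; in eight of ten pairs the gap moves by 0.8 kcal/mol at most; 102 of the pairs have a gap that is called at B3LYP-D3(BJ)/def2-SVP: at ωB97M-V/def2-TZVP the order is kept in 79 of these, turned round in none and too close to call in 23; this pair is among those counted.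

When a further pair of the class is taken up, the gap at B3LYP-D3(BJ)/def2-SVP stands for the gap at ωB97M-V/def2-TZVP, give or take 0.8 kcal/mol in eight cases of ten; a single barrier is another matter: its median move, 6.2 kcal/mol, is at least twice the gap's, 0.5 kcal/mol; the 0.8 kcal/mol comes from the spread of the gaps' moves and says nothing of the error of either level.

This pair's own move of the gap, 0.7 kcal/mol, lies within the 0.8 kcal/mol that covers eight cases of ten; the order of the two holds, with the 4-(trifluoromethyl)phenyl member the lower at B3LYP-D3(BJ)/def2-SVP as at ωB97M-V/def2-TZVP.

How often such an estimate holds was counted on some computed cases of the class; for further cases it may hold less often.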